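`C[S@:1](=[O:9])[S:8][CH2:5]c1ccc(C(F)(F)F)cc1`

Take the ring of five atoms that the reacting atoms form at the saddle point of this step: O9, S1, S8, C5 and H5, in that order round the ring. Here is the step as drawn: `C[S@:1](=[O:9])[S:8][CH2:5]c1ccc(C(F)(F)F)cc1>>C[S:1][OH:9].FC(F)(F)c1ccc([CH:5]=[S:8])cc1`. As drawn, from left to right, this step is a syn elimination of a thiosulfinate over five centres, giving a thiocarbonyl compound and a sulfenic acid.

What do you have on the left? One molecule, with two sulfur atoms bonded to each other. S1 carries a methyl group, a double bond to O9 and a single bond to S8, and the drawing gives it a defined configuration as a stereocentre. S8 has two neighbours, S1 and C5. C5 is a methylene carbon: it bears H5, a second hydrogen and a benzene ring, and that benzene ring has a trifluoromethyl group in the para position to C5.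

Where does H5 end up? On O9: the H5-C5 bond breaks and the H5-O9 bond forms. And what happens between the two sulfur atoms? The S8-S1 bond breaks, and the one molecule comes apart into two.

What is new on the right? In the sulfenic acid, S1-O9 drops to a single bond, and O9 now bears the former H5. In the thiocarbonyl compound, C5-S8 rises to a double bond, and S8 now stands at the end of the molecule, bound to C5 alone.

Both barriers count from the reactant at its lowest located minimum, at B3LYP-D3(BJ)/def2-SVP, with geometries and harmonic frequencies of that level, as an ideal gas at 298.15 K and 1 atm; in this class one molecule passes through the saddle point. A free energy of activation holds more than the electronic barrier: the changes in zero-point energy and thermal enthalpy, and the entropy change times minus the temperature. This step's barrier goes from 14.9 kcal/mol in electronic energy to 11.5 kcal/mol in free energy: by -3.4 kcal/mol. Counted over 32 of the class's steps, the correction has a median of -3.3 kcal/mol; the middle four fifths reach from -3.8 kcal/mol to -2.8 kcal/mol; the step told here lies inside that range. To estimate a further step of this class, take 3.3 kcal/mol off its electronic barrier and expect to be within 0.5 kcal/mol, as for at least four in five counted steps. For this step the median correction gives 11.6 kcal/mol, the computed barrier 11.5 kcal/mol: a gap of 0.1 kcal/mol, inside the margin. Oxidised sulfur needs a larger basis than def2-SVP. On the same geometries the more reliable ωB97M-V/def2-TZVP gives this step an electronic barrier of 25.4 kcal/mol.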